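`C/[N+:3]([CH2-:5])=[CH:7]\C#N.FC(F)(F)[CH:1]=[CH2:9]`

Two bonds have to be made, C7-C9 and C5-C1, and two double bonds have to become single bonds: `C/[N+:3]([CH2-:5])=[CH:7]\C#N.FC(F)(F)[CH:1]=[CH2:9]>>C[N:3]1[CH2:5][C@@H:1](C(F)(F)F)[CH2:9][C@@H:7]1C#N`. The step drawn here, read from left to right, is a 1,3-dipolar cycloaddition of an azomethine ylide to an alkene. The ylide `[CH2-:5]/[N+:3](C)=[CH:7]/C#N` has N3 at its centre, carrying a methyl group and a formal positive charge. C5 is a methylene end with a formal negative charge, and C7, joined to N3 by a double bond, carries one hydrogen and the cyano group. The alkene `[CH2:9]=[CH:1]C(F)(F)F` has C1 and C9 as its two doubly bonded carbons: C1 carries one hydrogen and the trifluoromethyl group, and C9 is a methylene end. The C9-C1 double bond drops to a single bond, and the double bond between nitrogen and the cyano-bearing carbon of the ylide is a single bond on the product side. The product `C[N:3]1[CH2:5][C@@H:1](C(F)(F)F)[CH2:9][C@@H:7]1C#N` is a neutral pyrrolidine, a saturated five-membered ring with one nitrogen. Its ring atoms run in the order N3, C5, C1, C9, C7. C5 and C9 are ring methylene carbons, and C1 and C7 are stereocentres, each with one hydrogen and with the configuration as drawn. A reaction energy is the difference between the separate, relaxed molecules of the two sides; the energies are electronic, in the gas phase; the two levels differ in how the energy is computed, not in the structures: the geometries are those of B3LYP-D3(BJ)/def2-SVP. From B3LYP-D3(BJ)/def2-SVP to B3LYP-D3(BJ)/def2-TZVP this step's reaction energy goes from -61.5 kcal/mol to -54.5 kcal/mol; the shift is +7.0 kcal/mol. In this class, with 449 steps counted, the shift has a median of +6.7 kcal/mol, eight of ten from +5.9 kcal/mol to +8.0 kcal/mol; this step is among those counted and lies inside that span. For a further step in this class, its reaction energy at B3LYP-D3(BJ)/def2-SVP plus 6.7 kcal/mol stands for the one at B3LYP-D3(BJ)/def2-TZVP, usually to within 1.3 kcal/mol, as far as that span reaches from the median; the margin is on the shift between the two levels alone, not on how accurate either level is. For this step the rule yields -61.5 kcal/mol plus 6.7 kcal/mol, that is -54.8 kcal/mol, against -54.5 kcal/mol at B3LYP-D3(BJ)/def2-TZVP; the two values lie 0.3 kcal/mol apart, inside the margin.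

How often such an estimate holds was counted on some computed cases of the class; for further cases it may hold less often.

With the geometries unchanged, a better level, ωB97M-V/def2-TZVP, gives this step a reaction energy of -68.5 kcal/mol.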